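`CC[C@@H:9](C(F)(F)F)[C:3](=O)[CH:5]=[N+:4]=[N-:6]>>CC[C@@H:9](C(F)(F)F)[CH:5]=[C:3]=O.[N:4]#[N:6]`

`CC[C@@H:9](CC(=O)OC)[C:3](=O)[CH:5]=[N+:4]=[N-:6]>>CC[C@@H:9](CC(=O)OC)[CH:5]=[C:3]=O.[N:4]#[N:6]`

Read from left to right, both reactions drawn here are of one class: each is a Wolff rearrangement.

Both reactions share one core, a diazo ketone: carbonyl carbon C3 is bonded to C9 on one side and to C5 on the other, and C5, with its one hydrogen, carries the diazo unit N4 and N6. C9 bears a hydrogen and an ethyl group in both molecules. The trifluoromethyl member and the (methoxycarbonyl)methyl member have the same drawn bond changes: C5-N4 breaks, C9-C3 breaks, and C9-C5 forms, so C9 shifts from C3 to its neighbour C5. C3-C5 rises to a double bond, and N4-N6 to a triple bond. The one changed group is the third substituent on C9, an atom that gains one bond and loses one, so the change sits directly on a reacting atom. In the trifluoromethyl member, that substituent is a carbon bearing three fluorines. In the (methoxycarbonyl)methyl member, it is a methylene carrying a methyl ester, and the ester lies one atom further from C9. Each reaction gives two products: a ketene, with C3 still holding its oxygen and C5 holding C9 and its hydrogen, and dinitrogen, made of N4 and N6.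

Both members' barriers are counted from the reactant at its lowest located minimum; the level B3LYP-D3(BJ)/def2-SVP and the gas phase apply to every barrier here; a gap is called only where it is larger than 1.0 kcal/mol; both kinds of energy rest on the geometries computed at B3LYP-D3(BJ)/def2-SVP, and the harmonic frequencies are computed there too; a free energy here means 298.15 K and an ideal gas at 1 atm for every molecule.

In electronic energy the calculation gives 44.4 kcal/mol for the trifluoromethyl member and 41.9 kcal/mol for the (methoxycarbonyl)methyl member: the (methoxycarbonyl)methyl member has the lower barrier, by 2.5 kcal/mol.

In free energy, the trifluoromethyl member has a barrier of 38.9 kcal/mol and the (methoxycarbonyl)methyl member one of 36.7 kcal/mol: the (methoxycarbonyl)methyl member has the lower barrier, by 2.2 kcal/mol.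

From electronic energy to free energy the trifluoromethyl member's barrier moves by -5.5 kcal/mol and the (methoxycarbonyl)methyl member's by -5.2 kcal/mol; with its sign, as the (methoxycarbonyl)methyl member's barrier less the trifluoromethyl member's, the gap reads -2.5 kcal/mol and then -2.2 kcal/mol: a move of 0.3 kcal/mol.

With 65 pairs of 69 reactions of this class counted, the median size of a barrier's move is 5.0 kcal/mol, that of a gap's move 1.0 kcal/mol; 1.9 kcal/mol or less is the move of eight gaps in ten; where the gap is called in electronic energy, in 24 pairs, the order holds in free energy in 16, turns in 1 and is too close to call in 7; the class's count takes in this pair too.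

As for a further pair of this class, the gap in electronic energy carries over to free energy as it is, within 1.9 kcal/mol in eight cases of ten; the barriers themselves move at least twice as far: 5.0 kcal/mol in the median against 1.0 kcal/mol; how true the harmonic treatment is lies outside these numbers.

With 0.3 kcal/mol, the move of this pair's gap lies within the allowance of 1.9 kcal/mol; and the order stands: the lower barrier is the (methoxycarbonyl)methyl member's in electronic energy and in free energy.

How often such an estimate holds was counted on some computed cases of the class; for further cases it may hold less often.

B3LYP-D3(BJ)/def2-SVP puts the electronic barriers too high: on the same geometries ωB97M-V/def2-TZVP gives 34.0 kcal/mol for the trifluoromethyl member and 31.4 kcal/mol for the (methoxycarbonyl)methyl member.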